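Which bonds change at which atoms when the two ketenes below combine, and how high is the barrier of that step from one setting of the calculation to another?

In `CC(C)(C)C=[C:8]=[O:3].O=[C:9]=[CH:1]C(F)(F)F>>CC(C)(C)/C=[C:8]1\[O:3][C:9](=O)[C@H:1]1C(F)(F)F`, a tert-butyl group stands one atom away from C8, and a trifluoromethyl group stands directly on C1. In the tert-butyl ketene, C8 is the middle carbon, double-bonded to O3 on one side and on the other to a carbon that bears one hydrogen and the tert-butyl group. In the trifluoromethyl ketene, C9 is the middle carbon, double-bonded to an unlabelled oxygen on one side and to C1 on the other, and C1 bears one hydrogen and the trifluoromethyl group. Neither C8 nor C9 carries a hydrogen. Reading across the arrow, C1 ends up bonded to C8, and O3 ends up bonded to C9. So the carbon-oxygen double bond of one ketene adds across the carbon-carbon double bond of the other, and two bonds form in the same step.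

The product as drawn holds a four-membered ring. Going round it, the atoms are C8, O3, C9 and C1, and C1 closes back onto C8. Outside the ring, C8 keeps its double bond to the carbon with the tert-butyl group, and C9 keeps its double bond to the unlabelled oxygen. C1 is drawn as a stereocentre, still with its hydrogen and its trifluoromethyl group. What remains is the height of the barrier.

Energies are electronic, at B3LYP-D3(BJ)/def2-SVP; the barrier is counted from the complex of the two partners; each number in a solvent rests on single points at the gas-phase geometries and is set against the gas phase; 0.5 kcal/mol or less counts as about the same. The calculation gives a barrier of 31.5 kcal/mol in the gas phase. In the conductor-like model acetonitrile lowers the barrier by 3.6 kcal/mol and toluene lowers it by 1.9 kcal/mol. In SMD acetonitrile lowers the barrier by 3.2 kcal/mol and toluene lowers it by 1.2 kcal/mol. For toluene SMD leaves the barrier 0.7 kcal/mol above the conductor-like model's, the larger of the two gaps between the models. The charges are IAO charges. The labelled atoms are C8 and O3 of the tert-butyl ketene and C9 and C1 of the trifluoromethyl ketene: C1-C8 and C9-O3 form, C1-C9 drops to a single bond and C8-O3 drops to a single bond. At the transition state the labelled atoms bear about as much charge, signs aside, as at the reactant end of the path. Take 100 steps computed alike whose labelled atoms bear about as much charge, signs aside, at the transition state: acetonitrile in the conductor-like model lowers the barrier in 51 of them, leaves it about the same in 33 and raises it in 16; this step is among the 51 with the lower barrier; in SMD acetonitrile lowers this step's barrier.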